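What sits around the reacting atoms in `c1([C@H]2NC(NC(C)=C2c2nc(-c3ccc(cc3)C#N)cs2)=O)ccc(c([c:4]1)OC[CH:6]=[CH2:5])OC>>c12c(OC)ccc([c:4]1[CH2:5][CH:6]CO2)[C@@H]1C(=C(NC(=O)N1)C)c1scc(n1)-c1ccc(C#N)cc1`? C4 is a ring carbon with an open valence, and it stands between the carbon that bears the allyloxy group and the carbon that bears the nitrogen-containing ring. C5 is the terminal carbon of the allyl group, and its double-bond partner C6 is bonded to the methylene next to oxygen.

In kind, the step is an attack of an aryl radical on an allyl group that closes a six-membered ring.

What must change? C5-C4 forms and C5-C6 becomes single, and in the product C6 carries the open valence.

What could one claim before any calculation? From the structures alone the forecaster reasoned that the aryl radical at C4 should be very reactive. It argued that swapping a pi bond for a strong sigma bond should release much energy, so the forming bond should be long at the saddle point. The forecaster judged that the tether would have to stretch for C5 to reach C4, at some cost in energy. The forecaster reasoned that freezing the rotations of the allyl chain should add to the free energy barrier on top of the electronic part.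

How long is the forming bond, then? The optimised saddle point shows C5-C4 of length 2.31 Å in the transition structure, with C5-C6 at 1.34 Å at the transition state. The guess of 2.30 Å for C5-C4 is 0.01 Å shorter than the calculated value.

Has the alkene bond changed at that point? The calculation sets a C5-C6 distance of 1.32 Å at the path's reactant end beside C5-C6 of length 1.34 Å in the transition state. The product, for comparison, has C5-C4 measuring 1.51 Å at the path's end and a C5-C6 distance of 1.49 Å at the path's end.

How high is the barrier? The measure is gas-phase free energy (Grimme's treatment of low modes, at 298 K and 1 atm), from the minimum at the start of the path. The origin of the energies and coordinates is a neural network potential, OrbMol v2. The calculation shows a 7.3 kcal/mol barrier. The blind guess of 8.0 kcal/mol for the barrier lies 0.7 kcal/mol over the calculated value. A single starting conformer stands behind the barrier.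

Where does the step finish? The two sides are separated by a -34.9 kcal/mol reaction energy, between the two end minima. The potential imitates ωB97M-V in def2-TZVPD.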